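`O=CC1N[CH2:3][CH2:4][NH:2]1`

Start with what sits at the reacting atoms, as drawn: C3 and C4 are two neighbouring methylene carbons. The molecule is a saturated five-membered ring of three carbons and two nitrogens. N2 is a ring nitrogen bearing one hydrogen, bonded to C4 and to the ring carbon that carries the formyl group. Drawn with labels, the step is `O=CC1N[CH2:3][CH2:4][NH:2]1>>[H]/[C-:4]=[NH+:2]/C(C=O)N[CH3:3]`. In this step a carbon-hydrogen bond forms, a carbon-carbon bond breaks, a carbon-hydrogen bond breaks and a carbon-nitrogen single bond becomes a double bond; the steps of its class, steps that start from one molecule, taken from two public data sets and computed anew, all share this pattern of bonds between the same elements. Membership goes by the changing bonds and by which of them share an atom, not by what else the molecule bears; the largest member has 10 non-hydrogen atoms. Back to this one molecule. The other ring nitrogen also bears one hydrogen and links C3 to the formyl-bearing carbon. C4 carries two hydrogens, and one of them is H4. The ring opens at C4-C3, which breaks. H4 moves between the two carbons that were just bonded to each other: C4-H4 breaks and C3-H4 forms. C4-N2 rises to a double bond. At the saddle point three of the four named atoms form a ring, and the other one lies outside it. The product is an open chain. C3 is now a methyl group on the unlabelled nitrogen, C4 bears one hydrogen and a formal negative charge, and N2 bears one hydrogen and a formal positive charge. The geometries come from B3LYP-D3(BJ)/def2-SVP; the barriers, electronic energies in the gas phase, count from the minimum at the reactant end of the path. Between B3LYP-D3(BJ)/def2-SVP and ωB97M-V/def2-TZVP this step's barrier moves by +8.8 kcal/mol: from 72.1 kcal/mol to 80.9 kcal/mol. Among the 94 steps of its class computed alike the median move is +5.3 kcal/mol; between +0.8 kcal/mol and +9.3 kcal/mol lie eight of ten: this step lies inside that span. What carries over to a next step computed alike is the barrier at B3LYP-D3(BJ)/def2-SVP plus the class's median, with an allowance of 4.5 kcal/mol, as an estimate of the barrier at ωB97M-V/def2-TZVP: in the class itself that held for eight of ten or more of the steps. If nothing is added, this step's barrier at B3LYP-D3(BJ)/def2-SVP is 8.8 kcal/mol off the one at ωB97M-V/def2-TZVP; the class's median added gives a sum of 77.4 kcal/mol, 3.5 kcal/mol away: within the allowance. This step is itself among the 94 steps counted.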